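Student: In `N[NH:9][CH:4]=[CH2:2].O=[C:5]=[NH:1]>>N/[N:9]=[CH:4]\[CH2:2][C:5](=O)[NH2:1]`, which bonds have to be made and broken, and how much does the barrier depend on the kind of calculation?

Tutor: C2-C5 and N1-H9 have to be made, and N9-H9 has to be broken. This step is classed by the bonds that change in it: a carbon-carbon bond forms, a hydrogen-nitrogen bond forms, a hydrogen-nitrogen bond breaks, a carbon-nitrogen single bond becomes a double bond, a carbon-carbon double bond becomes a single bond and a carbon-nitrogen double bond becomes a single bond; the other members are steps that start from two molecules, taken from a public data set and computed anew, that share this pattern. The sorting looks at the changing bonds and at which of them share an atom, at nothing beyond in the molecules; the members hold up to 10 non-hydrogen atoms.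

Look at the two molecules. One is vinylhydrazine: C2 is the methylene end of a carbon-carbon double bond, C4 carries one hydrogen and is bonded to N9, and N9 carries H9 and a terminal amino group. The other is isocyanic acid: its central carbon C5 has one double bond to oxygen and one to N1, and N1 carries one hydrogen. The new C2-C5 bond joins the two molecules. C2-C4 drops to a single bond, C4-N9 rises to a double bond and C5-N1 drops to a single bond. At the saddle point the reacting atoms form a ring of six atoms: C2, C4, N9, H9, N1 and C5. The product has a new primary amide group, in which C5 bears the oxygen, C2 and N1, and N1 bears two hydrogens, the former H9 among them; C2 is now a methylene group, and the C4-N9 double bond makes the other end a hydrazone.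

The geometries come from B3LYP-D3(BJ)/def2-SVP; the barriers, electronic energies in the gas phase, count from the separated molecules. At M06-2X/def2-TZVP this step's barrier is 35.4 kcal/mol, at ωB97M-V/def2-TZVP 35.6 kcal/mol: a move by +0.2 kcal/mol. Eight of ten of the 34 steps of its class computed alike show a move between 0.0 kcal/mol and +1.7 kcal/mol, with a median of +1.0 kcal/mol: this step lies inside that span. For a next step computed alike expect the barrier at ωB97M-V/def2-TZVP within 1.0 kcal/mol of its barrier at M06-2X/def2-TZVP plus the class's median: the sum lay that near in eight of ten or more of the steps counted. Taken as it is, this step's barrier at M06-2X/def2-TZVP misses the one at ωB97M-V/def2-TZVP by 0.2 kcal/mol; the sum with the median, 36.4 kcal/mol, is 0.8 kcal/mol off, within the allowance; on this step the median added makes the miss larger, not smaller. This step is one of the 34 steps counted.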